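Which bonds change in the step `COC(=O)CC(C)(C)[C:5]#[CH:6].C[S:8][OH:4]>>COC(=O)CC(C)(C)/[CH:5]=[CH:6]/[S@@:8](C)=[O:4]`, and where does this step stand in its class?

In the terminal alkyne `[CH:6]#[C:5]C(C)(C)CC(=O)OC`, C6 carries one hydrogen, and C5 is bonded to a carbon bearing two methyl groups and a methylene group, which leads on to the methyl ester. In the sulfenic acid `C[S:8][OH:4]`, S8 bears a methyl group and O4, and O4 bears H4. The step drawn here, read from left to right, is a syn addition of a sulfenic acid to an alkyne over five centres, giving the vinyl sulfoxide.

The product is `COC(=O)CC(C)(C)/[CH:5]=[CH:6]/[S@@:8](C)=[O:4]`. C6, the terminal alkyne carbon, takes the sulfur, and the C6-S8 bond is new on the product side. C5, the inner alkyne carbon, takes the hydrogen, and the C5-H4 bond is new as well. The O4-H4 bond is gone: H4 passes from O4 to C5. C5-C6, a triple bond in the alkyne, is a double bond in the product, with one hydrogen on each of its two carbons. As drawn, the carbon chain on C5 and S8 on C6 stand trans across that double bond. The sulfur-oxygen bond, single in the acid, is drawn double in the product. S8 now bears the methyl group, O4 and C6, and it is drawn as a stereocentre of one configuration.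

The comparison is of electronic energies in the gas phase; the geometries come from B3LYP-D3(BJ)/def2-SVP and stay the same at both levels; a reaction energy is the difference between the separate, relaxed molecules of the two sides. This step's reaction energy is -28.5 kcal/mol at B3LYP-D3(BJ)/def2-SVP and -31.2 kcal/mol at ωB97M-V/def2-TZVP: the reaction energy shifts by -2.7 kcal/mol. For this class (289 counted steps), the shift has its median at -4.4 kcal/mol; -5.1 kcal/mol to -2.8 kcal/mol holds eight of ten; this step is among those counted and lies over that span. As to a further step of the class, its reaction energy at B3LYP-D3(BJ)/def2-SVP less 4.4 kcal/mol stands for the one at ωB97M-V/def2-TZVP, allowing 1.6 kcal/mol, that span's farthest reach from its median; such a margin covers the move from one level to the other and says nothing of the error left at the second. This step by the rule: -28.5 kcal/mol less 4.4 kcal/mol comes to -32.9 kcal/mol; the value computed at ωB97M-V/def2-TZVP is -31.2 kcal/mol, 1.7 kcal/mol away, outside the margin.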